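How high is the barrier of this step? Let us put it on the board and read it slowly: `[CuH:3]<-1<-2(<-[P](CC[P]2(C)C)(C)C)<-[CH:4](CO[C@@]2(C(F)(F)F)c3c(ccc(Cl)c3)NC(O2)=O)=[CH2:1]1>>[Cu:3]<-1(<-[P](C)(CC[P]1(C)C)C)[CH2:1][CH2:4]CO[C@]1(C(F)(F)F)OC(Nc2c1cc(Cl)cc2)=O`. The step is the shift of a hydride from copper to the inner carbon of a bound alkene. Arrows in the drawing mark ligand atoms that lend electrons to the metal, and neighbouring carbons with arrows are held side-on as one unit. The source of both energies and geometries is OrbMol v2, which is a neural network potential; it was trained to reproduce ωB97M-V/def2-TZVPD, and geometries and energies carry a correction from a small network, which learned at that level from related steps but from none that leave copper on the end carbon. We begin with the metal, the centre of the picture. Cu3 holds H3 directly, and it holds the alkene C4-C1 side on. At the start Cu3 holds bis(dimethylphosphino)ethane. In the alkene, C1 is a terminal methylene, and C4 carries one hydrogen and a side chain. That chain ends in a cyclic carbamate fused to a chlorinated benzene ring, with a trifluoromethyl group on the ring. As the drawing has it, C4-H3 forms while Cu3-H3 and Cu3-C4 break. The drawing leaves some questions open, and we put them in turn. Which carbon of the alkene receives the hydride, and which one ends up on copper? The drawing set the direction of addition, the calculation did not choose it, and the direction with Cu3 on C4 is not part of this account. The carbamate has a carbonyl group and a nitrogen that carries a hydrogen. Does the hydride go for another part of the molecule before it reaches the alkene? Whether the hydride would take another group of the molecule first was not examined. What spin state do we assign to the complex? All three points were computed as singlets. Now let us follow the atoms that move, from one point to the next. At the outset Cu3-H3 is 1.58 Å, at the top 1.62 Å. At the outset Cu3-C4 is 2.10 Å, at the top 2.09 Å. Then we turn to the alkene framework. C4-C1 goes from 1.37 Å at the outset to 1.42 Å at the top. The new contact comes last on our list. C4-H3 reads 1.65 Å at the top. Bond lengths at the end are left out, as too few were checked. Now we can return to our opening question. Counting starts at the starting form, with gas-phase electronic energy. Our path passes over a saddle point 9.9 kcal/mol above the start. The path began from a single starting conformer. In the drawing of the finish, Cu3 sits on C1 alone, held as well by both phosphorus atoms. The second minimum sits 15.7 kcal/mol below the first, which leaves 25.6 kcal/mol for the reverse step. We add a note for the reader. Electronic energies hold no zero-point energy, and a hydrogen moves in this step. We stop the walk here. Just this step of the cycle was calculated.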